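`C[C:7]#[C:5]C.COC(OC)[S:6][OH:1]>>COC(OC)[S@@:6](/[C:5](C)=[CH:7]/C)=[O:1]`

`C[C:7]#[C:5]C.Fc1c(F)c(F)c([S:6][OH:1])c(F)c1F>>C/[CH:7]=[C:5](\C)[S@:6](c1c(F)c(F)c(F)c(F)c1F)=[O:1]`

As drawn, from left to right, either reaction is a syn addition of a sulfenic acid to an alkyne over five centres, giving the vinyl sulfoxide.

Both reactions start from the same alkyne, in which C5 and C7 are joined by a triple bond and each of these two carbons carries one methyl group. The other reactant in each is a sulfenic acid: S6 bears a hydroxyl group, made up of O1 and H1, and one further substituent. The reacting atoms are the same in the two reactions. Two bonds form, C7-H1 and C5-S6, and one breaks, O1-H1. C7-C5 drops to a double bond. O1 stays on S6 and is drawn doubly bound to it in the products. The one group that is changed stands on S6, the atom that takes up the new bond to C5. In the dimethoxymethyl member this group is a single carbon bearing one hydrogen and two methoxy groups, and that carbon is bound to S6. The pentafluorophenyl member carries a six-membered carbon ring with a fluorine atom on five of its carbons. The remaining ring carbon is bound to S6. Neither group takes part in the bonds that form or break. Each product is a sulfoxide: S6 bears O1, the changed group and C5. C5 carries its methyl group and is double-bonded to C7, which bears the other methyl group and the former H1.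

The kind of energy and the level stay the same throughout: electronic energy, at B3LYP-D3(BJ)/def2-SVP; two barriers that lie 1.0 kcal/mol or less apart count as too close to call; the two barriers have the same kind of zero: the separated molecules; the energies in both media rest on the geometries optimised in the gas phase.

The dimethoxymethyl member comes to a barrier of 10.2 kcal/mol in the gas phase, the pentafluorophenyl member to one of 12.9 kcal/mol; the dimethoxymethyl member's is the lower by 2.7 kcal/mol.

In a conductor-like polarizable continuum model of toluene one finds a barrier of 12.0 kcal/mol for the dimethoxymethyl member and of 14.1 kcal/mol for the pentafluorophenyl member; the gap is 2.1 kcal/mol, and the lower barrier is the dimethoxymethyl member's.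

The dimethoxymethyl member's barrier moves by +1.8 kcal/mol from the gas phase to the conductor-like model of toluene, the pentafluorophenyl member's by +1.2 kcal/mol; the gap between the two, counted as the pentafluorophenyl member's barrier less the dimethoxymethyl member's, changes from +2.7 kcal/mol to +2.1 kcal/mol, by 0.6 kcal/mol.

With 274 pairs of 197 reactions of this class counted, a gap moves by 0.2 kcal/mol in the median where a barrier moves by 1.8 kcal/mol (sizes alone), and by 0.4 kcal/mol or less in eight pairs of ten; the order that is called in the gas phase, in 119 pairs, stands in the conductor-like model of toluene in 111, is turned round in none and is too close to call in 8; this pair is one of those counted.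

If a further pair of this class is in question, the gap in the conductor-like model of toluene is usually found within 0.4 kcal/mol of the gap in the gas phase; a barrier by itself moves by 1.8 kcal/mol in the median, at least twice as far as a gap (0.2 kcal/mol); these numbers are on the change of medium alone, not on how true the continuum model is.

Here the gap moves by 0.6 kcal/mol, which is beyond the allowance of 0.4 kcal/mol; the order of the two holds, with the dimethoxymethyl member the lower in the gas phase as in the conductor-like model of toluene.

How often such an estimate holds was counted on some computed cases of the class; for further cases it may hold less often.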